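`[Au+:2]<-1(<-[C:4]2N(c3c(cccc3C)C)C=CN2c2c(cccc2C)C)<-[C:6](C)#[C:5]1c1c(c(C(c2[nH:1]c(Cl)c(Cl)c2)=O)c(O)cc1)[OH:7]`

The organic partner is an aryl alkyne, held side-on through C5 and C6 by a gold cation, Au2; C6 carries a methyl, and the aryl ring on C5 has the hydroxyl O7 on its neighbouring carbon, next to a dichloropyrrolyl ketone. The step takes this alkyne complex to a vinyl gold benzofuranium: `[Au+:2]<-1(<-[C:4]2N(c3c(cccc3C)C)C=CN2c2c(cccc2C)C)<-[C:6](C)#[C:5]1c1c(c(C(c2[nH:1]c(Cl)c(Cl)c2)=O)c(O)cc1)[OH:7]>>[Au:2]([c:5]1c2ccc(O)c(c2[oH+:7][c:6]1C)C(c1cc(Cl)c(Cl)[nH:1]1)=O)<-[C:4]1N(c2c(C)cccc2C)C=CN1c1c(C)cccc1C`. At the start Au2 carries a dixylyl imidazolylidene carbene. What happens here is the attack of an ortho heteroatom on an aryl alkyne bound to gold. As drawn, C6-O7 forms, and Au2-C6 breaks. A neural network potential named OrbMol v2 supplied both geometries and energies. The system holds a single positive charge in all, with no counterion.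

The forecaster was given the drawing, the kind of step, the method and a note on the starting form, and no number. The forecaster took the carbene for a strong donor and mostly a spectator, one that left the gold a fairly strong electrophile and yet favoured slipping toward a firm sigma bond at C5. It judged O7 a poor nucleophile, its electrons shared with the ring and its hydrogen held by the neighbouring carbonyl, and it saw the ring closure forcing a tight angle of approach to C6. The aryl group favoured positive charge at C5, while attack at C6 needed gold to slide toward C5, and with no base present to take the proton, the forecaster settled on a barrier of middling height. It weighed the aromatic ring and strong vinyl gold bond of the product against an acidic oxonium with nothing around it for support, and it reasoned that a firmer hydrogen bond to the carbonyl and the pyrrolyl ketone sharing the charge helped. It took these to cancel roughly, leaving the step a little downhill. It pictured a fairly late saddle point, given the weak nucleophile, with gold already well slipped and Au2-C6 well stretched.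

At the transition state C6-O7 is 1.86 Å, after the step 1.54 Å. For C6-O7 at the transition state the forecast came to 1.98 Å, 0.12 Å too long. Au2-C6 comes to 2.96 Å at the saddle, against 2.24 Å before the step and 3.06 Å after the step. For Au2-C6 at the saddle the guess stood at 2.75 Å, 0.21 Å too short. At the transition state Au2-C5 comes to 2.06 Å; it is 2.21 Å before the step and 2.04 Å after the step. Before the step C5-C6 is 1.23 Å, at the transition state 1.29 Å, after the step 1.33 Å. The angle Au2-C5-C6 moves from 75° before the step to 122° in the transition state and to 129° after the step. At the transition state the angle C4-Au2-C5 is 174°, after the step 175°. H7···N1 runs from 2.4 Å through 1.9 Å in the transition state to 1.7 Å. The finished ring holds O7, C6, C5 and the aryl carbons between them, with gold on C5 and H7 still on O7.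

OrbMol v2 aims to copy ωB97M-V/def2-TZVPD, and a small network trained at that level on similar steps corrected its electronic energies. Zero-point energy is left out of the electronic energies. Values are gas-phase electronic energy, counted from the first minimum. The climb from the start crosses an activation barrier of 20.3 kcal/mol. The barrier belongs to one initial conformer. On the barrier the forecaster offered 15.0 kcal/mol, which is 5.3 kcal/mol too low. The end lies 17.9 kcal/mol above the start. The guess of -3.0 kcal/mol for end minus start lay 20.9 kcal/mol too low. That end sits behind a return barrier of 2.4 kcal/mol. One barrier of the step, forward or back, lies near the method's error. This is a single step of the cycle, from a complex taken as formed.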